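The forecaster could see two drawn structures, the list of bonds that change, and the method that would be applied. It could see no energy, no length and no bond order from the calculation.

What do the structures show? The reactant `C1N[C@H]1[C@@H:6]1[O:3][CH2:7]1` holds two three-membered rings joined by a single bond. One ring contains nitrogen and takes no part. The other is made of C6, O3 and C7, and C6 carries H6. In the product `C1N[C@H]1[C-:6]=[O+:3][CH3:7]` that second ring is gone. C6-C7 breaks, C6-H6 breaks, and C7-H6 forms, so C7 ends as a methyl group on O3. C6 is drawn with a negative formal charge and O3 with a positive one, and C6-O3 rises to a double bond. The reacting atoms C6, C7 and H6 make a ring of three atoms at the saddle point.

How costly did the forecaster think this would be? The forecaster reasoned that a strong carbon-carbon bond has to be given up and that the product does not regain an ordinary bonding pattern. It expected the product to lie high above the reactant. The forecaster judged that neither the nitrogen ring on C6 nor anything on C7 would steady the new centre at C6. It thought that only the lone pair of O3 could help, and that this help would arrive only close to the product geometry. From this a very high barrier was expected.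

Where on the path should the saddle point sit? The forecaster argued that a strongly uphill step should have a late transition state, since the electronic character of the product would develop only at the end. It therefore expected C6-C7 to be stretched to the point of being essentially broken. It also expected C6-H6 to be substantially elongated, with H6 bridging a widening gap between the two carbons.

What geometry does the calculation find? The saddle point shows lengths of 1.27 Å for C7-H6 and 1.39 Å for C6-H6 and 1.85 Å for C6-C7 at the transition state. For reference, the ring starts with C6-C7 at 1.47 Å at the reactant end of the path and C6-H6 at 1.10 Å.

How far have the bonds changed there? A convention is needed: by bond order is meant the Wiberg bond order in the IAO basis, by charge the IAO charge, at B3LYP-D3(BJ)/def2-SVP. On that scale, on average the three forming and breaking bonds stand at 55% of their change in bond order at the transition state. The calculation also gives a synchronicity of 0.97 at the transition state, and the path has a single stage.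

What about the energies? Here too a convention comes before the numbers: the level is ωB97M-V/def2-TZVP//B3LYP-D3(BJ)/def2-SVP in the gas phase and the energies are given in electronic energy, unless something else is named; a barrier is counted from the minimum at the reactant end of the path. The calculation gives a barrier of 74.7 kcal/mol in electronic energy above the minimum at the reactant end of the path at ωB97M-V/def2-TZVP//B3LYP-D3(BJ)/def2-SVP in the gas phase. The step ends with a reaction energy of 35.1 kcal/mol in electronic energy between the minima at the two ends of the path at ωB97M-V/def2-TZVP//B3LYP-D3(BJ)/def2-SVP in the gas phase.

Now the guesses, one at a time. On the height of the climb, the blind forecast of 72.0 kcal/mol for the barrier in electronic energy above the minimum at the reactant end of the path at ωB97M-V/def2-TZVP//B3LYP-D3(BJ)/def2-SVP in the gas phase came out 2.7 kcal/mol too low.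

On the place of the saddle point along the path, the blind forecast that the transition state would be late does not hold: this is a central transition state.

On the bond from C6 to the moving hydrogen, the blind forecast of 1.35 Å for C6-H6 at the transition state came out 0.04 Å too short, which counts as a hit.

On the ring bond between the two carbons, the forecast of 2.15 Å for C6-C7 came out 0.30 Å too long.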